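How much energy does this step cost you: `c12CCC(=O)Nc2cc(cc1)OCCC[N:3](CC#C)Cc1ccccc1.C([CH2:9][Br:7])=C>>C#CC[N@+:3](CCCOc1ccc2c(c1)NC(=O)CC2)(Cc1ccccc1)[CH2:9]C=C.[Br-:7]`? Start with the structures, as you would at the board. What has to change? Two things: the new bond N3-C9 forms, and C9-Br7 breaks. Now, what sits on the reacting atoms? N3 is a neutral nitrogen with three carbon substituents: a propargyl group, a benzyl group and a three-carbon chain that ends in an aryl ether oxygen on the bicyclic lactam. C9 is a methylene carbon bearing Br7 and a vinyl group. On the right of the arrow, N3 has four carbon substituents and a formal positive charge, and Br7 stands alone as bromide. In kind, the step is a displacement of halide from an alkyl halide by a tertiary amine.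

So what does the saddle point look like? For comparison, the computation gives C9-Br7 of length 1.96 Å at the reactant end and N3-C9 measuring 1.52 Å at the path's end. Between these two pictures stands the saddle point, with lengths of 1.99 Å for N3-C9 and 2.58 Å for C9-Br7 in the transition state. And how far has each bond changed there? A word on the scale: GFN2-xTB gave the Wiberg bond orders and the charges. The computed structure shows an N3-C9 bond order of 0.36 at the saddle and a C9-Br7 bond order of 0.43. Which partner gives up charge, and which takes it? The substrate has given up charge at the transition state, and the allyl bromide has taken up charge at the transition state.

Now back to your opening question, the cost. Counting starts at the complex of both partners, in gas-phase free energy (298 K, 1 atm, Grimme's treatment of low modes), unless noted. Behind energies and coordinates stands a neural network potential, OrbMol v2. For this step you get a barrier of 32.7 kcal/mol. The path was followed from a single starting conformer. The potential mimics ωB97M-V/def2-TZVPD.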